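`c1cc([C:1]([CH:4]=[C:3]=[O:8])=[O:7])ccn1.CO[C:5]#[CH:9]>>CO[c:5]1[o:7][c:1](-c2ccncc2)[cH:4][c:3](=[O:8])[cH:9]1`

`c1cc([C:1]([CH:4]=[C:3]=[O:8])=[O:7])ccn1.C[C:5]#[CH:9]>>C[c:5]1[o:7][c:1](-c2ccncc2)[cH:4][c:3](=[O:8])[cH:9]1`

Each of the two reactions drawn here, read from left to right, is a [4+2] cycloaddition of an alpha-oxoketene with an alkyne to a 4H-pyran-4-one.

The single change between the two structures is the group on C5 of the alkyne: the methoxy member has a methoxy group there, joined through its oxygen, and the methyl member has a methyl group. C5 is one of the reacting atoms, and it gains a bond in the reaction, so the changed group sits directly on a bond-forming carbon. The other alkyne carbon, C9, carries only a hydrogen.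

The ketene partner is identical in both members. A pyridine ring, joined through the carbon opposite its nitrogen, carries the ketone carbon C1 with its oxygen O7. C1 is bonded to C4, which has one hydrogen, and C4 is double-bonded to C3, the ketene carbon that carries O8.

Two new bonds form in each reaction: O7-C5 and C3-C9. Nothing breaks outright, but the drawn bonds between them shift. O7-C1 drops to a single bond, C4-C3 drops to a single bond, C1-C4 rises to a double bond, and the C5-C9 triple bond drops to a double bond.

Each product has a six-membered ring made of O7, C1, C4, C3, C9 and C5. C3 holds O8 as the ring ketone, C1 holds the pyridine ring, and C5 holds the methoxy group in one product and the methyl group in the other.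

A barrier means, for both members, the height above the separated molecules; no lower barrier is named where the two lie within 1.0 kcal/mol; both kinds of energy are asked on one set of geometries, optimised at B3LYP-D3(BJ)/def2-SVP, with the harmonic frequencies from there; every barrier below is computed at B3LYP-D3(BJ)/def2-SVP in the gas phase; a free energy here means 298.15 K and an ideal gas at 1 atm for every molecule; at the saddle point the two molecules move as one: of two molecules' translation and rotation only one molecule's is left, and the free energy counts that loss where the electronic energy does not.

In electronic energy the calculation gives 2.1 kcal/mol for the methoxy member and 11.6 kcal/mol for the methyl member; the gap is 9.5 kcal/mol, and the lower barrier is the methoxy member's.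

For the methoxy member the barrier in free energy is 15.3 kcal/mol, for the methyl member it is 24.0 kcal/mol: the two lie 8.7 kcal/mol apart, and the methoxy member has the lower barrier.

With the change of the kind of energy the methoxy member's barrier moves by +13.2 kcal/mol and the methyl member's by +12.4 kcal/mol; the gap between the two, counted as the methyl member's barrier less the methoxy member's, changes from +9.5 kcal/mol to +8.7 kcal/mol, by 0.8 kcal/mol.

Across 299 counted pairs of 216 reactions in this class, 12.7 kcal/mol is the median size of a barrier's move and 0.5 kcal/mol that of a gap's; eight of ten gaps move by 0.8 kcal/mol or less; among the 196 pairs with a called gap in electronic energy the order is the same in free energy for 170, the other way round for none and too close to call for 26; this pair is one of those counted.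

Should a further pair of this class come up, the gap in free energy is estimated as the gap in electronic energy, plus or minus 0.8 kcal/mol in eight cases of ten; a barrier by itself moves by 12.7 kcal/mol in the median, at least twice as far as a gap (0.5 kcal/mol); how true the harmonic treatment is lies outside these numbers.

Worked on this pair: a move of 0.8 kcal/mol, within the 0.8 kcal/mol that eight of ten keep; the pair's order holds: the methoxy member has the lower barrier in electronic energy and in free energy.

How often such an estimate holds was counted on some computed cases of the class; for further cases it may hold less often.

Outside that comparison, on the same geometries, the more reliable ωB97M-V/def2-TZVP gives electronic barriers of 9.0 kcal/mol for the methoxy member and 19.2 kcal/mol for the methyl member.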